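The forecaster could see two structures, the bonds that change, the level and the medium, and it could see no number from the calculation. The reaction as drawn is `FC(F)[C:7]#[N+:9][S-:8].C[C:4](C)=[CH:5]CC#N>>C[C:4]1(C)[S:8][N:9]=[C:7](C(F)F)[C@H:5]1CC#N`. As drawn, from left to right, this step is a 1,3-dipolar cycloaddition of a nitrile sulfide to an alkene. Partner A is `FC(F)[C:7]#[N+:9][S-:8]`, which bears C7, S8 and N9, and partner B is `C[C:4](C)=[CH:5]CC#N`, which bears C4 and C5.

The structures can be read directly. In partner A, C7 carries the difluoromethyl group and is joined to N9 by a triple bond. N9 bears a formal positive charge, and S8 at the end of the chain bears a formal negative charge. In partner B, a double bond joins C4 and C5. C4 carries two methyl groups, while C5 carries a hydrogen and a methylene group that ends in the cyano group. Two bonds form, C7-C5 and S8-C4. C5-C4 drops to a single bond, and C7-N9 drops from a triple to a double bond. The product holds a five-membered ring.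

The forecaster reasoned that C7 would be the electrophilic end of the dipole and that the difluoromethyl group would sharpen that character. It expected C5 to be the more nucleophilic alkene terminus and C4 to be the more cationic one. The forecaster thought that the carbon-carbon contact should be the stronger frontier interaction, so that C7-C5 should be well developed at the transition state. It expected S8-C4 to stay much longer there because a large sulfur atom must reach a carbon that bears two methyl groups. The forecaster reasoned that the dipole should be a high-energy species with a low intrinsic barrier to cycloaddition. It expected an electron-rich alkene and an electron-poor dipole to hold the barrier down. It also expected the two methyl groups on C4 to add a little and the bending of the linear dipole to cost some distortion energy. The forecaster concluded that the transition state should be early because both bonds would still be long and the ring unformed in a strongly exothermic step.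

Now the calculation. The level is ωB97M-V/def2-TZVP//B3LYP-D3(BJ)/def2-SVP in the gas phase and the energies are given in electronic energy, unless something else is named; a barrier is counted from the separated molecules. Start with the whole step, for which the calculation has a reaction energy of -60.6 kcal/mol in electronic energy between the separate, relaxed molecules of the two sides at ωB97M-V/def2-TZVP//B3LYP-D3(BJ)/def2-SVP in the gas phase. The path has a single stage.

Where do the frontier orbitals of the two molecules lie? The calculation places the HOMO of partner A at -6.7 eV at B3LYP-D3(BJ)/def2-SVP and the LUMO of partner A at -1.5 eV at B3LYP-D3(BJ)/def2-SVP. On the other side stand the HOMO of partner B at -7.1 eV at B3LYP-D3(BJ)/def2-SVP and the LUMO of partner B at -0.1 eV at B3LYP-D3(BJ)/def2-SVP. The gap from the HOMO of partner B to the LUMO of partner A at B3LYP-D3(BJ)/def2-SVP, 5.6 eV, is smaller than the gap from the HOMO of partner A to the LUMO of partner B at B3LYP-D3(BJ)/def2-SVP, 6.5 eV.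

What does it cost to reach the saddle point? The first bill is 12.5 kcal/mol of electronic energy to distort partner A into its transition-state shape at B3LYP-D3(BJ)/def2-SVP in the gas phase. The second bill is 6.8 kcal/mol of electronic energy to distort partner B into its transition-state shape at B3LYP-D3(BJ)/def2-SVP in the gas phase. Against these stands an electronic interaction energy of -19.1 kcal/mol between the two distorted partners at the transition state at B3LYP-D3(BJ)/def2-SVP in the gas phase. How high the saddle point lies depends on the method used for the single-point energy. The barrier in electronic energy above the separated molecules in the gas phase, always with the saddle point and the minima on both sides as optimised at B3LYP-D3(BJ)/def2-SVP, comes to 5.1 kcal/mol at B3LYP-D3(BJ)/def2-TZVP, 7.1 kcal/mol at ωB97X-D/6-311+G(d,p), 4.7 kcal/mol at ωB97X-D/def2-SVP and 6.9 kcal/mol at ωB97M-V/def2-TZVP. The blind forecast of 10.0 kcal/mol for the barrier in electronic energy above the separated molecules at ωB97M-V/def2-TZVP//B3LYP-D3(BJ)/def2-SVP in the gas phase came out 3.1 kcal/mol too high.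

Next comes the geometry of the two new contacts. The optimised structure has a C7-C5 distance of 2.23 Å at the transition state, set beside a C7-C5 distance of 1.52 Å at the product end of the path. The blind forecast of 2.22 Å for C7-C5 at the transition state came out 0.01 Å too short, which counts as a hit. Across the other pair of atoms the same structure has an S8-C4 distance of 2.96 Å, set beside an S8-C4 distance of 1.88 Å at the product end of the path. The blind forecast of 2.65 Å for S8-C4 at the transition state came out 0.31 Å too short.

The electronic structure of the saddle point remains. By bond order is meant the Wiberg bond order in the IAO basis, by charge the IAO charge, at B3LYP-D3(BJ)/def2-SVP. At the carbon end of the dipole the calculation has a charge of 0.06 e on C7 at the reactant end of the path, and then a charge of 0.05 e on C7 at the transition state. S8 starts with a charge of -0.04 e on S8 at the reactant end of the path and stands at a charge of 0.02 e on S8 at the transition state. On the alkene, C5 starts with a charge of -0.17 e on C5 at the reactant end of the path and stands at a charge of -0.17 e on C5 at the transition state. For C4 the pair is a charge of 0.05 e on C4 at the reactant end of the path and a charge of 0.07 e on C4 at the transition state.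

How far have the bonds come? The bond order of S8-C4 at the transition state, 0.19, is smaller than that of C7-C5, 0.27. Within the two partners the structure has a bond order of 2.15 for C7-N9 at the transition state and a bond order of 1.59 for C5-C4. As a share of the whole path, C7-C5 stands at 28% of its change in bond order, and S8-C4 stands at 21% of its change in bond order. The two forming bonds have made 24% of their change in bond order on average. The blind forecast that the transition state would be early holds: the transition state is early.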